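Notes to self: nitrone plus alkyne, two orientations. Start with what is drawn. The nitrone is `C/[CH:4]=[N+:7](/C)[O-:5]`: C4 carries a methyl group and a hydrogen and is double-bonded to N7, N7 carries a methyl group and a formal plus charge, and O5 sits on N7 with a formal minus charge and no group of its own. The alkyne is `CC(C)[C:8]#[C:6]C`: C8 carries an isopropyl group, C6 carries a methyl group, and neither carbon has a hydrogen.

The fork is which alkyne carbon goes to which end of the nitrone. Path 2 is `C/[CH:4]=[N+:7](/C)[O-:5].CC(C)[C:8]#[C:6]C>>CC(C)[C:8]1=[C:6](C)[O:5][N:7](C)[C@H:4]1C`: C4-C8 forms and O5-C6 forms, giving `CC1=C(C(C)C)[C@H](C)N(C)O1`. Path 1 is `C/[CH:4]=[N+:7](/C)[O-:5].CC(C)[C:8]#[C:6]C>>CC(C)[C:8]1=[C:6](C)[C@H:4](C)[N:7](C)[O:5]1`: C4-C6 forms and O5-C8 forms, giving `C[C:6]1=[C:8](C(C)C)[O:5][N:7](C)[C@H:4]1C`. Both products are five-membered rings with N7 and O5 adjacent. In both, C4-N7 drops to a single bond, and the triple bond between C6 and C8 ends up as a ring double bond. C4 becomes a stereocentre in both drawings. The neighbours are what differ: in the product of path 2 the isopropyl-bearing C8 is bonded to C4, which keeps its methyl group, while in the product of path 1 that carbon is bonded to O5 and the methyl-bearing C6 is bonded to C4.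

The forecaster reasoned that the two alkyne carbons would be nearly equivalent in electronic terms. It thought that the frontier-orbital preference between the orientations would be small. It expected the decision to fall to the contacts between the groups at the transition state. The forecaster reasoned that path 1 would pair the branched group on C8 with the slim O5 and keep it away from the methyl group on C4. It expected that path 2 would bring the branched group into contact with the methyl groups on C4 and N7. The forecaster expected that path 1 would have the lower barrier.

Unless something else is named, an energy here is an electronic energy at ωB97M-V/def2-TZVP on geometries from B3LYP-D3(BJ)/def2-SVP in the gas phase and a barrier is counted from the separated molecules. On the barriers, the blind forecast that path 1 would have the lower barrier does not hold: the barrier in electronic energy above the separated molecules at ωB97M-V/def2-TZVP//B3LYP-D3(BJ)/def2-SVP in the gas phase on path 2, 15.9 kcal/mol, and that on path 1, 16.2 kcal/mol, are about the same.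

Now the two saddle points. At each one the reacting atoms form a ring of five atoms. The pairing of C8 with C4 has C4-C8 at 2.18 Å and O5-C6 at 2.16 Å at the transition state of path 2. The opposite pairing has C4-C6 at 2.19 Å and O5-C8 at 2.16 Å at the transition state of path 1.

Back to the gap itself: the barrier in electronic energy above the separated molecules at ωB97M-V/def2-TZVP//B3LYP-D3(BJ)/def2-SVP in the gas phase of path 1 and that of path 2 lie 0.3 kcal/mol apart, which counts as about the same. Path 2 and path 1 lie too close to name a winner.

Charges come next, and a convention goes with them: the bond orders are of Wiberg's kind, in the IAO basis and the charges are IAO charges, at B3LYP-D3(BJ)/def2-SVP. On where the saddle points sit along the paths, the transition state is early in both paths. For the nitrone end, the two paths are about the same in the charge on C4 and the charge on O5, all at the transition state. On the alkyne end, the carbon paired with C4 and the carbon paired with O5 swap places between the two paths. With C8 paired to C4, the saddle point carries a charge of -0.13 e on C8 at the transition state of path 2 and a charge of 0.01 e on C6. With C6 paired to C4, the saddle point carries a charge of -0.12 e on C6 at the transition state of path 1 and a charge of 0.00 e on C8.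

For the two products, the reaction energy in electronic energy between the separate, relaxed molecules of the two sides at ωB97M-V/def2-TZVP//B3LYP-D3(BJ)/def2-SVP in the gas phase on path 2, -47.1 kcal/mol, and that on path 1, -48.0 kcal/mol, are about the same. Worth keeping beside the gap: the barrier in electronic energy above the separated molecules at B3LYP-D3(BJ)/def2-SVP in the gas phase on path 2, 10.8 kcal/mol, and that on path 1, 11.0 kcal/mol, are about the same.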